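Start with the groups on the reacting atoms in this reaction, drawn here with its labels: `N#CC[C:5]#[N+:8][S-:3].C/[CH:7]=[N:9]/C>>C[C@H:7]1[S:3][N:8]=[C:5](CC#N)[N:9]1C`. The step drawn here, read from left to right, is a 1,3-dipolar cycloaddition of a nitrile sulfide to an imine. What do you find on the left? The nitrile sulfide `N#CC[C:5]#[N+:8][S-:3]` is an open chain: C5 carries a methylene group that ends in a cyano group, C5 is triple-bonded to N8, and N8 is bonded to the terminal S3. You can see a formal positive charge on N8 and a formal negative charge on S3. The imine `C/[CH:7]=[N:9]/C` has a methyl group and a hydrogen on C7, and a methyl group on N9. And on the right? The product `C[C@H:7]1[S:3][N:8]=[C:5](CC#N)[N:9]1C` is a five-membered ring of C5, N8, S3, C7 and N9, drawn with no formal charges. Which bonds are new? C5-N9 forms, joining the nitrile sulfide's carbon to the imine's nitrogen, and S3-C7 forms, joining its sulfur to the imine's carbon. Which are gone? None breaks as drawn. N9-C7 drops to a single bond, and C5-N8, triple on the left, is drawn double on the right. C7 ends up with four different neighbours: hydrogen, the methyl group, S3 and N9. The product is drawn with one configuration at that centre.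

The comparison is of electronic energies in the gas phase; reaction energies are differences between the separate, relaxed molecules of the two sides; the two levels differ in how the energy is computed, not in the structures: the geometries are those of B3LYP-D3(BJ)/def2-SVP. From M06-2X/def2-TZVP to ωB97M-V/def2-TZVP this step's reaction energy goes from -50.0 kcal/mol to -54.4 kcal/mol: a shift of -4.4 kcal/mol. For this class (69 counted steps), the median shift is -4.5 kcal/mol and eight of ten fall between -5.3 kcal/mol and -3.7 kcal/mol; this step, one of those counted, lies inside that span. With a further step of this class in hand, its reaction energy at M06-2X/def2-TZVP less 4.5 kcal/mol stands for the one at ωB97M-V/def2-TZVP, give or take 0.8 kcal/mol (how far that span reaches from its median); what the margin covers is the shift's spread among the counted steps, not the error of either level. For this step the rule yields -50.0 kcal/mol less 4.5 kcal/mol, that is -54.5 kcal/mol; the calculation at ωB97M-V/def2-TZVP has -54.4 kcal/mol; the two values lie 0.1 kcal/mol apart, inside the margin.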